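For the step `C1CC1[S-:1].C[S:7][S:3]C1CCCC1>>C1CCC([S:3][S:1]C2CC2)C1.C[S-:7]`, S1-S3 forms and S3-S7 breaks. As drawn, from left to right, this step is a thiol-disulfide exchange, in which a thiolate attacks one sulfur of a disulfide and the other sulfur leaves as a thiolate. This calculation treats one thiolate anion and one disulfide in a continuum model of the solvent, with no explicit solvent molecule and with no thiol or added base. Partner A is `[S-:1]C1CC1`, which bears S1, and partner B is `C[S:7][S:3]C1CCCC1`, which bears S3 and S7. Partner A carries a three-membered carbon ring, and partner B carries a five-membered carbon ring and a methyl group. The formal negative charge of partner A stands on S1; the carbon ring of partner B stands on S3 and the methyl group on S7. Across the arrow, S1 keeps its ring, S3 keeps its ring and S7 keeps its methyl group. Only the sulfur neighbour of S3 changes: S7 on the left, S1 on the right. The negative charge ends on S7. Each side of the arrow holds one thiolate and one disulfide.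

Several things stay open from the drawing alone. Between which orbitals do the partners meet, and which partner gives up electrons? How long are the two sulfur-sulfur contacts at the transition state, and how far has each bond changed there? How high is the barrier, what does it cost to bend each partner into shape, and where does the step end?

The frontier orbitals come in two pairings. The gap from the HOMO of partner A to the LUMO of partner B at B3LYP-D3(BJ)/ma-def2-SVP (with p functions on hydrogen), 4.0 eV, is smaller than the gap from the HOMO of partner B to the LUMO of partner A at B3LYP-D3(BJ)/ma-def2-SVP (with p functions on hydrogen), 7.2 eV. The bond orders are of Wiberg's kind, in the IAO basis and the charges are IAO charges, at B3LYP-D3(BJ)/ma-def2-SVP (with p functions on hydrogen). Partner A has given up 0.58 e of charge at the transition state, and partner B has taken up 0.58 e of charge at the transition state.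

Now the geometry of the saddle point. The optimised structure has lengths of 2.42 Å for S1-S3 and 2.58 Å for S3-S7 at the transition state. The ends of the path have S3-S7 measuring 2.09 Å at the reactant end of the path and S1-S3 measuring 2.09 Å at the product end of the path. The two bonds carry a bond order of 0.57 for S1-S3 at the transition state and a bond order of 0.42 for S3-S7. How far does that take each bond? S1-S3 stands at 56% of its change in bond order, and S3-S7 stands at 58% of its change in bond order. Where does this place the saddle point between the two sides? The saddle point is central, and the path has a single stage.

The climb to this point comes next. Here the level is ωB97M-V/def2-TZVP//B3LYP-D3(BJ)/ma-def2-SVP (with p functions on hydrogen) in a conductor-like polarizable continuum model of water, energies are told in free energy (harmonic, 1 atm) and a barrier is measured from the separated molecules, save where something else is named; the geometries were optimised in that medium too. The calculation gives a 23.3 kcal/mol barrier in free energy (harmonic, 1 atm) above the separated molecules at ωB97M-V/def2-TZVP//B3LYP-D3(BJ)/ma-def2-SVP (with p functions on hydrogen) in a conductor-like polarizable continuum model of water. Now the cost of bending each partner into shape, told in electronic energy. The electronic distortion energy of partner B at B3LYP-D3(BJ)/ma-def2-SVP (with p functions on hydrogen) in a conductor-like polarizable continuum model of water, 21.4 kcal/mol, is larger than that of partner A, 0.3 kcal/mol. The 0.3 kcal/mol of electronic energy to distort partner A, the 21.4 kcal/mol of electronic energy to distort partner B and the electronic interaction energy of -18.0 kcal/mol between them add up to the barrier of 3.7 kcal/mol in electronic energy above the separated molecules at B3LYP-D3(BJ)/ma-def2-SVP (with p functions on hydrogen) in a conductor-like polarizable continuum model of water. The step ends with a reaction energy that comes to 2.4 kcal/mol in free energy (harmonic, 1 atm) between the separate, relaxed molecules of the two sides at ωB97M-V/def2-TZVP//B3LYP-D3(BJ)/ma-def2-SVP (with p functions on hydrogen) in a conductor-like polarizable continuum model of water.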